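`C[C:6](C)=[C:7]=O.CC(C)[CH:5]=[C:4]=O>>CC(C)[CH:5]1[C:7](=O)[C:6](C)(C)[C:4]1=O`

`C[C:6](C)=[C:7]=O.O=[C:4]=[CH:5]c1cccs1>>C[C:6]1(C)[C:7](=O)[CH:5](c2cccs2)[C:4]1=O`

One class holds both reactions shown: taken from left to right as drawn, either one is a [2+2] cycloaddition of two ketenes to a cyclobutane-1,3-dione.

One group separates these two drawings: the isopropyl member has an isopropyl group on C5, and the 2-thienyl member has a 2-thienyl group there, a thiophene ring joined through the carbon next to its sulfur. The left-hand side of either reaction holds two ketenes. One is common to both members: its C6 carries two methyl groups and is double-bonded to C7, which carries an oxygen. The other is the partner that varies: its C5 carries the changed group and one hydrogen and is double-bonded to C4, which carries an oxygen. The right-hand side is one molecule, a four-membered carbon ring with ketone groups on opposite ring carbons. Going round that ring, the labels read C4, C5, C7, C6. The right-hand side has two bonds that the left-hand side lacks: C6-C4 and C7-C5 form. C6-C7 drops to a single bond, and so does C5-C4. The changed group is attached directly to an atom whose bonds change, on both sides: on the left, C5 is a ketene carbon; on the right, C5 is a ring carbon between C4 and C7.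

Reactants and products keep the structures optimised at B3LYP-D3(BJ)/def2-SVP, at whichever level their energy is computed; right-hand side less left-hand side, taken between the separate, relaxed molecules of the two sides: that is either member's reaction energy; gas phase and electronic energy are common to the four reaction energies; lower means more negative or less positive, and a lower member is named only where the two differ by more than 1.0 kcal/mol.

The isopropyl member's reaction energy at B3LYP-D3(BJ)/def2-SVP amounts to -33.0 kcal/mol, the 2-thienyl member's to -28.9 kcal/mol; the isopropyl member's reaction energy is the lower of the two, by 4.1 kcal/mol.

The isopropyl member has a reaction energy of -32.5 kcal/mol at ωB97M-V/def2-TZVP, the 2-thienyl member one of -30.2 kcal/mol, so that the isopropyl member lies 2.3 kcal/mol lower.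

Run the 2-thienyl member's reaction forwards and the isopropyl member's backwards, on paper: the energy of that exchange is the 2-thienyl member's reaction energy less the isopropyl member's.

Between B3LYP-D3(BJ)/def2-SVP and ωB97M-V/def2-TZVP the shifts in reaction energy are +0.5 kcal/mol for the isopropyl member, -1.3 kcal/mol for the 2-thienyl member; that takes the difference from +4.1 kcal/mol to +2.3 kcal/mol: a change of 1.8 kcal/mol.

Within the class (31 counted pairs from 32 reactions), a reaction energy shifts by 0.6 kcal/mol in the median, a difference by 0.7 kcal/mol (sizes only); eight in ten differences change by 1.4 kcal/mol at most; of 25 pairs with a lower member at B3LYP-D3(BJ)/def2-SVP, that member is still the lower at ωB97M-V/def2-TZVP in 24, the other one in none, and the call is too close in 1; that count includes this pair.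

For one more pair from the class, the difference at B3LYP-D3(BJ)/def2-SVP serves as the estimate at ωB97M-V/def2-TZVP, to within 1.4 kcal/mol eight times out of ten; the ranking is kept in 24 of 25 ranked pairs; in this class one reaction energy alone shifts no more than a difference changes: 0.6 kcal/mol against 0.7 kcal/mol in the median; the 1.4 kcal/mol reflects how the differences scatter, not how accurate either level is.

For this pair the rule is off by 1.8 kcal/mol, a miss outside the 1.4 kcal/mol that covers eight pairs in ten; the isopropyl member stays the lower member, at B3LYP-D3(BJ)/def2-SVP and at ωB97M-V/def2-TZVP.

How often such an estimate holds was counted on some computed cases of the class; for further cases it may hold less often.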